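`C=C[N:5]=[N+:8]=[N-:9].FC(F)(F)[C:3]#[C:1]C(F)(F)F`

Both reactions join an azide to an alkyne that bears a trifluoromethyl group on each of its two carbons, C1 and C3. The vinyl member is drawn as `C=C[N:5]=[N+:8]=[N-:9].FC(F)(F)[C:3]#[C:1]C(F)(F)F>>C=C[n:5]1[n:8][n:9][c:1](C(F)(F)F)[c:3]1C(F)(F)F`, with its vinyl group on N5. The 2-chlorophenyl member is drawn as `Clc1ccccc1[N:5]=[N+:8]=[N-:9].FC(F)(F)[C:3]#[C:1]C(F)(F)F>>FC(F)(F)[c:3]1[n:5](-c2ccccc2Cl)[n:8][n:9][c:1]1C(F)(F)F`, where a ring stands on N5 and its chlorine sits on the ring carbon next to the one bonded to N5. Nothing else differs. Two bonds form, N5-C3 and N9-C1, and the group that changes sits on an atom that gains a bond.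

The forecaster reasoned that the two trifluoromethyl groups would make the alkyne strongly electron-poor. It reasoned that the barrier would then be set mainly by how well the azide could donate electron density into the alkyne. A vinyl group should raise the donor orbital of the azide a little. The chlorine of the 2-chlorophenyl ring should pull density away from N5 and lower that orbital. The forecaster reasoned that the ortho chlorine would need room near the trifluoromethyl group on C3 and would force the ring to twist. The forecaster expected the vinyl azide to reach the transition state more easily, and it guessed a figure for the gap between the two barriers.

Unless the sentence names something else, read every energy as electronic energy at ωB97M-V/def2-TZVP on geometries from B3LYP-D3(BJ)/def2-SVP in the gas phase and every barrier as measured from the separated molecules. The blind forecast that the vinyl member would have the lower barrier does not hold: the barrier in electronic energy above the separated molecules at ωB97M-V/def2-TZVP//B3LYP-D3(BJ)/def2-SVP in the gas phase for the vinyl member, 14.1 kcal/mol, is higher than that for the 2-chlorophenyl member, 10.9 kcal/mol. As for the size of the gap, the blind forecast of 1.5 kcal/mol for the gap by which the vinyl member would lie below the other, both barriers taken in electronic energy above the separated molecules at ωB97M-V/def2-TZVP//B3LYP-D3(BJ)/def2-SVP in the gas phase, came out 4.7 kcal/mol too large. In the calculation, the barrier in electronic energy above the separated molecules at ωB97M-V/def2-TZVP//B3LYP-D3(BJ)/def2-SVP in the gas phase of the 2-chlorophenyl member lies 3.2 kcal/mol below that of the vinyl member.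

Attention now turns to the two transition states. Bond orders are Wiberg bond orders in the IAO basis, at B3LYP-D3(BJ)/def2-SVP. The varied group stands on N5, and the bond to look at is N5-C3. The two members are about the same in the N5-C3 distance, the mean share of their change in bond order that the two forming bonds have made and the synchronicity, all at the transition state. The other new bond is N9-C1, between the terminal nitrogen of the azide and C1. N9-C1 at the transition state of the vinyl member, 2.20 Å, is longer than that bond at the transition state of the 2-chlorophenyl member, 2.16 Å. N5-C3 at the transition state of the vinyl member, 2.16 Å, is shorter than N9-C1, 2.20 Å, and at the transition state of the vinyl member, N5-C3 and N9-C1 are about equally far along. N5-C3 at the transition state of the 2-chlorophenyl member, 2.18 Å, and N9-C1, 2.16 Å, are about the same, and at the transition state of the 2-chlorophenyl member, N9-C1 and N5-C3 are about equally far along. The transition state is early in both members.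

At the end of the step, the reaction energy in electronic energy between the separate, relaxed molecules of the two sides at ωB97M-V/def2-TZVP//B3LYP-D3(BJ)/def2-SVP in the gas phase for the vinyl member, -77.5 kcal/mol, is higher than that for the 2-chlorophenyl member, -79.4 kcal/mol. For a second reading of the two barriers, the barrier in electronic energy above the separated molecules at B3LYP-D3(BJ)/def2-SVP in the gas phase for the vinyl member, 8.5 kcal/mol, is higher than that for the 2-chlorophenyl member, 6.4 kcal/mol.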